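`N#C[C@@H:1]1[C:8](=O)[CH:4]=[C:7]1c1ccc(C(F)(F)F)cc1`

Take the bonds C8-C1, C8-C4, C7-C1 and C4-C7 in this reaction, `N#C[C@@H:1]1[C:8](=O)[CH:4]=[C:7]1c1ccc(C(F)(F)F)cc1>>N#C/[CH:1]=[C:7](/c1ccc(C(F)(F)F)cc1)[CH:4]=[C:8]=O`, and ask which of them have to be made and which broken. The step drawn here, read from left to right, is an electrocyclic ring opening of a cyclobutenone to a vinylketene.

What do you see on the left? A four-membered ring of carbon atoms, running C1, C8, C4, C7 and back to C1. C8 is the carbonyl carbon, with its oxygen doubly bonded to it. C4 carries one hydrogen and is doubly bonded to C7. C7 carries the aromatic ring, a phenyl group with a trifluoromethyl group at its para position. C1 is the stereocentre of the molecule: a saturated carbon with one hydrogen and the cyano group, joined to both C8 and C7.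

Which bond has to go? C8-C1 breaks, and it is the one bond lost in this step. What has to be made? No new pair of atoms gets joined, and the remaining three bonds change their order. C7-C1 rises to a double bond. C4-C7 drops to a single bond. C8-C4 rises to a double bond.

What is new on the right? An open chain stands where the ring stood. It ends in a ketene unit, with C8 doubly bonded to both C4 and its oxygen, and at its other end C1 is an alkene carbon that bears the cyano group and its hydrogen.

Both barriers are electronic energies in the gas phase, counted from the minimum at the reactant end of the path, on geometries from B3LYP-D3(BJ)/def2-SVP. -0.6 kcal/mol: by so much this step's barrier moves from B3LYP/def2-SVP, 21.8 kcal/mol, to B3LYP-D3(BJ)/def2-SVP, 21.2 kcal/mol. For that change the class's median is -0.6 kcal/mol over 91 steps computed alike; eight of ten lie between -1.0 kcal/mol and -0.3 kcal/mol; this step lies inside that span. For a next step of this class computed alike: add the class's median to the barrier at B3LYP/def2-SVP and allow for 0.4 kcal/mol: so near the sum came to the barrier at B3LYP-D3(BJ)/def2-SVP in eight of ten or more of these steps. For this step too the sum came within the allowance: 21.2 kcal/mol, 0.0 kcal/mol from its barrier at B3LYP-D3(BJ)/def2-SVP.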